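Which groups sit on or next to the reacting atoms of `CCOC(=O)[C:3]1=[CH:6][C@@H:1](C)[C:9](=[O:5])[CH2:2]1>>CCOC(=O)[C:3](/[CH:6]=[CH:1]\C)=[CH2:2].[C-:9]#[O+:5]`?

The step drawn here, read from left to right, is a cheletropic loss of carbon monoxide from a cyclic ketone to a diene.

The reactant `CCOC(=O)[C:3]1=[CH:6][C@@H:1](C)[C:9](=[O:5])[CH2:2]1` is a five-membered ring of C1, C6, C3, C2 and C9. The ketone carbon C9 carries O5 and is bonded to two ring carbons: C1, a drawn stereocentre with a methyl group and one hydrogen, and C2, a methylene carbon. C6 carries one hydrogen and is bonded to C1. C3 carries the ethyl ester group and is joined to C6 by the ring's double bond.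

Which bonds change at the ketone carbon? C1-C9 breaks and C2-C9 breaks, and C9 and O5 leave the ring as `[C-:9]#[O+:5]`. C9-O5 is drawn double in the ketone and triple in carbon monoxide.

What becomes of the remaining four ring atoms? They form the open chain `[CH2:2]=[C:3](/[CH:6]=[CH:1]\C)C(=O)OCC`. C1-C6 rises to a double bond, C3-C2 rises to a double bond, and C6-C3 drops to a single bond. The new C1-C6 double bond is drawn with C3 and the methyl group cis.

All barriers rest on electronic energies from B3LYP-D3(BJ)/def2-SVP; as its zero a barrier has the reactant at its lowest located minimum; every structure stays as optimised in the gas phase; a solvent model changes the energy alone.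

This step's barrier is 55.0 kcal/mol in the gas phase and 56.3 kcal/mol in a conductor-like polarizable continuum model of toluene: a change of +1.3 kcal/mol.

In the class as counted, 453 steps, the shifts centre on a median of +1.1 kcal/mol, with eight of ten inside +0.6 kcal/mol to +1.4 kcal/mol; this step belongs to those counted and lies within that span.

Where a further step of this class comes in, add 1.1 kcal/mol to its barrier in the gas phase to estimate the one in the conductor-like model of toluene; the margin that goes with the estimate is 0.5 kcal/mol, the span's greatest distance from the median; the margin takes up the spread of the shift: how near a continuum model comes to a real solvent is another matter.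

Taking this step as the case, 55.0 kcal/mol plus 1.1 kcal/mol is 56.1 kcal/mol; the calculation in the conductor-like model of toluene gives 56.3 kcal/mol; the gap, 0.2 kcal/mol, lies inside the margin; the barrier in the gas phase, left as it is, lies 1.3 kcal/mol from the value computed in the conductor-like model of toluene.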